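Here is the step we will work through today: `CC(C)(C)c1c[n:2][c:5]([N:4]=[N+:3]=[N-:9])cn1>>CC(C)(C)c1c[n:2]2[c:5](cn1)[n:4][n:3][n:9]2`. As drawn, from left to right, this step is an azide-tetrazole ring closure. Start on the left, and ask yourself what sits at the reacting atoms. C5 is a carbon of a pyrazine ring, and it carries an azide group through N4. Walk out along that group and you meet N4, then N3 with a formal plus charge, then N9, the end atom, with a formal minus charge. What stands beside C5 in the ring? On one side you find N2, a ring nitrogen with two ring bonds and no substituent; on the other, a ring carbon bearing hydrogen. A tert-butyl group sits further round the ring, with one ring carbon between it and N2. Now look at the right. What is new there? N2-N9 forms, joining the end of the azide group to the ring nitrogen. You can count a five-membered ring of N2, C5, N4, N3 and N9, with four nitrogens and one carbon, fused to the six-membered ring at N2-C5. And which bond is gone? None is drawn as broken. C5-N4, single on the left, gains double-bond character, and you will find no formal charges on the right. All energies are electronic energies in the gas phase; each reaction energy is taken between the reactant and the product, each at its lowest located minimum; both levels are run on one set of geometries, from B3LYP-D3(BJ)/def2-SVP. From B3LYP-D3(BJ)/def2-SVP to ωB97M-V/def2-TZVP this step's reaction energy goes from 2.0 kcal/mol to -4.2 kcal/mol: a shift of -6.2 kcal/mol; the two levels give the reaction energy opposite signs. For this class (401 counted steps), the median shift is -5.7 kcal/mol, with eight of ten between -6.2 kcal/mol and -5.1 kcal/mol; among those counted, this step lies at the lower end of that span. For a further step of this class, take 5.7 kcal/mol off its reaction energy at B3LYP-D3(BJ)/def2-SVP to estimate the one at ωB97M-V/def2-TZVP, with a margin of 0.6 kcal/mol, that span's farthest reach from its median; such a margin covers the move from one level to the other and says nothing of the error left at the second. For this step the rule yields 2.0 kcal/mol less 5.7 kcal/mol, that is -3.7 kcal/mol, where ωB97M-V/def2-TZVP gives -4.2 kcal/mol, a gap of 0.5 kcal/mol, inside the margin.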